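Question: for `COC(=O)[C:1](C#N)=[N+:8]=[N-:6].COC(=O)[C:5]#[N:3]>>COC(=O)[C@:1]1(C#N)[N:8]=[N:6][N:3]=[C:5]1C(=O)OC`, what barrier and what reaction energy does each level of theory give on the optimised structures of this step?

The ring of atoms in which the bonds change runs through C1, N8, N6, N3 and C5: at the saddle point these reacting atoms form a ring of five atoms. As drawn, from left to right, this step is a 1,3-dipolar cycloaddition of a diazo compound to a cyano group. C1 belongs to the diazo molecule and carries an ester group and a cyano group. C5 and N3 are the carbon and the nitrogen of the cyano group in the second molecule, and C5 carries the ester group of that molecule. The new bonds are C1-C5 and N6-N3. C1-N8 drops to a single bond, and C5-N3 drops from a triple to a double bond.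

The saddle point and the minima on both sides were optimised at B3LYP-D3(BJ)/def2-SVP, and every other level named here is a single point on those structures. How high is the barrier at the level of the optimisation? Does the product lie above or below the separated molecules? What does each single point make of these two numbers?

Energies are given in electronic energy at B3LYP-D3(BJ)/def2-SVP in the gas phase and a barrier is counted from the separated molecules, unless something else is named. For the optimised structures the calculation arrives at a barrier of 20.7 kcal/mol in electronic energy above the separated molecules at B3LYP-D3(BJ)/def2-SVP in the gas phase. The step as a whole comes to a reaction energy of 1.4 kcal/mol in electronic energy between the separate, relaxed molecules of the two sides at B3LYP-D3(BJ)/def2-SVP in the gas phase.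

The single points begin with the level that shares its leading name with the geometry's own. This single point returns a barrier of 27.5 kcal/mol in electronic energy above the separated molecules at B3LYP/6-31G(d)//B3LYP-D3(BJ)/def2-SVP in the gas phase. For the two ends of the step it gives a reaction energy of 5.7 kcal/mol in electronic energy between the separate, relaxed molecules of the two sides at B3LYP/6-31G(d)//B3LYP-D3(BJ)/def2-SVP in the gas phase. From B3LYP-D3(BJ)/def2-SVP to B3LYP/6-31G(d)//B3LYP-D3(BJ)/def2-SVP the barrier, counted from the separated molecules, rises by 6.8 kcal/mol; both barriers are in electronic energy in the gas phase.

Another functional on the same basis set is next. It yields a barrier of 19.5 kcal/mol in electronic energy above the separated molecules at PBE0-D3(BJ)/def2-SVP//B3LYP-D3(BJ)/def2-SVP in the gas phase. The two ends of the step stand at a reaction energy of -5.8 kcal/mol in electronic energy between the separate, relaxed molecules of the two sides at PBE0-D3(BJ)/def2-SVP//B3LYP-D3(BJ)/def2-SVP in the gas phase. From B3LYP-D3(BJ)/def2-SVP to PBE0-D3(BJ)/def2-SVP//B3LYP-D3(BJ)/def2-SVP the barrier, counted from the separated molecules, falls by 1.2 kcal/mol; both barriers are in electronic energy in the gas phase.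

Two levels remain, and they share one functional name and differ in basis set. The first of them delivers a barrier of 26.0 kcal/mol in electronic energy above the separated molecules at ωB97X-D/6-311+G(d,p)//B3LYP-D3(BJ)/def2-SVP in the gas phase. Beside it stands a reaction energy of -0.1 kcal/mol in electronic energy between the separate, relaxed molecules of the two sides at ωB97X-D/6-311+G(d,p)//B3LYP-D3(BJ)/def2-SVP in the gas phase. From B3LYP-D3(BJ)/def2-SVP to ωB97X-D/6-311+G(d,p)//B3LYP-D3(BJ)/def2-SVP the barrier, counted from the separated molecules, rises by 5.3 kcal/mol; both barriers are in electronic energy in the gas phase.

The second of them delivers a barrier of 28.3 kcal/mol in electronic energy above the separated molecules at ωB97X-D/def2-TZVP//B3LYP-D3(BJ)/def2-SVP in the gas phase. Beside it stands a reaction energy of 1.8 kcal/mol in electronic energy between the separate, relaxed molecules of the two sides at ωB97X-D/def2-TZVP//B3LYP-D3(BJ)/def2-SVP in the gas phase. From B3LYP-D3(BJ)/def2-SVP to ωB97X-D/def2-TZVP//B3LYP-D3(BJ)/def2-SVP the barrier, counted from the separated molecules, rises by 7.6 kcal/mol; both barriers are in electronic energy in the gas phase.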